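The thought that comes at once on seeing this step concerns the boron atom: `CC[B:2](CC)[CH2:9][C:7](C)=[O:6]>>CC[B:2](CC)[O:6][C:7](C)=[CH2:9]`. As drawn, from left to right, this step is a 1,3-shift of boron from carbon to oxygen in an alpha-boryl ketone. In the left-hand structure B2 carries two ethyl groups and is bonded to the methylene carbon C9, which is joined to the carbonyl carbon C7. C7 bears a methyl group and is double-bonded to O6. In the right-hand structure B2 keeps both ethyl groups and is bonded to O6, and C7 holds a double bond to C9. B2-O6 forms and B2-C9 breaks. In the same step C9-C7 rises to a double bond and C7-O6 drops to a single bond.

The forecaster reasoned that the empty orbital on boron would accept a lone pair from the carbonyl oxygen. It reasoned that the electrons of the loosening bond to C9 would flow into the new carbon-carbon pi bond. The forecaster expected a strong driving force, since a bond from boron to oxygen should be far stronger than one from boron to an alkyl carbon. The forecaster argued that oxygen should also donate into the boron orbital of the product. The forecaster thought that a concerted unimolecular shift across the two-atom bridge would be helped by the ease with which the oxygen could approach boron. The forecaster judged that the two ethyl groups would weaken the Lewis acidity of boron somewhat, and that this would raise the barrier a little. From that driving force the forecaster expected an early transition state. B2-C9 should be stretched only moderately from a normal single bond. B2-O6 should remain clearly longer than in the product. The forecaster pictured the forming bond as somewhat shorter than the breaking one.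

The calculation takes up these questions in turn, beginning with the energy. Energies are given in electronic energy at ωB97M-V/def2-TZVP//B3LYP-D3(BJ)/def2-SVP in the gas phase, unless something else is named, and a barrier is counted from the reactant at its lowest located minimum. For the overall step the computed surface yields a reaction energy in electronic energy between the separate, relaxed molecules of the two sides at ωB97M-V/def2-TZVP//B3LYP-D3(BJ)/def2-SVP in the gas phase that comes to -17.1 kcal/mol. The climb to the saddle point comes to a barrier of 7.9 kcal/mol in electronic energy above the reactant at its lowest located minimum at ωB97M-V/def2-TZVP//B3LYP-D3(BJ)/def2-SVP in the gas phase. The blind forecast of 14.0 kcal/mol for the barrier in electronic energy above the reactant at its lowest located minimum at ωB97M-V/def2-TZVP//B3LYP-D3(BJ)/def2-SVP in the gas phase came out 6.1 kcal/mol too high.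

The geometry is framed by the two ends of the path, with B2-C9 measuring 1.60 Å at the reactant end of the path and B2-O6 measuring 1.37 Å at the product end of the path. The optimised structure between them has B2-C9 measuring 1.89 Å at the transition state. The forecast of 2.00 Å for B2-C9 came out 0.11 Å too long, which counts as a hit. For the forming bond, the same structure has B2-O6 measuring 1.56 Å. The forecast of 1.85 Å for B2-O6 came out 0.29 Å too long.

The electronic description of the step needs its terms defined, and by bond order is meant the Wiberg bond order in the IAO basis, by charge the IAO charge, at B3LYP-D3(BJ)/def2-SVP. On boron the charges open with a charge of 0.36 e on B2 at the reactant end of the path and reach a charge of 0.32 e on B2 at the transition state. On the oxygen they open with a charge of -0.41 e on O6 at the reactant end of the path and reach a charge of -0.36 e on O6 at the transition state. The bonds themselves are described by a B2-O6 bond order of 0.72 and a B2-C9 bond order of 0.55. Beside them stand a C9-C7 bond order of 1.33 and a C7-O6 bond order of 1.34. B2-O6 has covered 58% of the way to its product bond order; B2-C9 has covered 43% of the way to its product bond order. Along the path the bonds change in one stage. Across the two bonds the calculation arrives at a synchronicity of 0.85 at the transition state. On average the two forming and breaking bonds stand at 51% of their change in bond order at the transition state. The blind forecast that the transition state would be early does not hold: the saddle point is central.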